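Let us start with what hangs on the reacting atoms in `[CH:4]#[N+:9][NH-:2].C1COC([C:6]#[CH:8])O1>>C1COC([c:6]2[nH:2][n:9][cH:4][cH:8]2)O1`. On the left we have a chain of three atoms: C4 carries one hydrogen and a triple bond to N9, N9 bears the formal plus charge, and N2 carries one hydrogen and the formal minus charge. Neither end of that chain has any substituent beyond its hydrogen. On the alkyne, C8 ends in a hydrogen, while C6 carries a five-membered ring with two oxygens, attached through the ring carbon that lies between those oxygens.

As drawn, from left to right, this step is a 1,3-dipolar cycloaddition of a nitrile imine to an alkyne.

Two bonds form, C4-C8 and N2-C6, and the new ring holds C4, N9, N2, C6 and C8. On the right of the board, each of C4, C8 and N2 still has its hydrogen, and C6 still has the ring with the two oxygens.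

Before we reach for any numbers, let us ask what the structures alone would suggest. The forecaster reasoned that this bare dipole should be extremely reactive, with a small gap between its frontier orbitals and those of the alkyne. The forecaster concluded that the barrier above the weakly bound complex should be low. The forecaster thought the oxygen-bearing ring on C6 would change that barrier only slightly from the one for bare acetylene. The forecaster reasoned that trading two pi bonds and a high-energy dipole for two sigma bonds and an aromatic ring should make the step strongly exothermic.

Let us fix our ground: here the level is ωB97M-V/def2-TZVP//B3LYP-D3(BJ)/def2-SVP in the gas phase, energies are told in electronic energy and a barrier is measured from the complex of the two partners, save where something else is named. The calculation places the saddle point at an 11.8 kcal/mol barrier at ωB97M-V/def2-TZVP//B3LYP-D3(BJ)/def2-SVP in the gas phase, in electronic energy, above the complex of the two partners.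

The blind forecast of 12.0 kcal/mol for the barrier in electronic energy above the complex of the two partners at ωB97M-V/def2-TZVP//B3LYP-D3(BJ)/def2-SVP in the gas phase proved 0.2 kcal/mol too high, which counts as a hit.

Now, what happens to that figure when we hold the structures still and change the method? Keeping the structures of the saddle point and of the minima on both sides as B3LYP-D3(BJ)/def2-SVP gave them, the barrier in electronic energy above the complex of the two partners in the gas phase is 11.5 kcal/mol at B3LYP-D3(BJ)/def2-SVP, 12.9 kcal/mol at M06-2X/def2-TZVP, 13.2 kcal/mol at ωB97X-D/def2-SVP and 11.8 kcal/mol at ωB97M-V/def2-TZVP.

We can take the shifts one at a time. With B3LYP-D3(BJ)/def2-SVP as the reference, M06-2X/def2-TZVP//B3LYP-D3(BJ)/def2-SVP gives a barrier, counted from the complex of the two partners, that is 1.4 kcal/mol higher, in electronic energy in the gas phase. With B3LYP-D3(BJ)/def2-SVP as the reference, ωB97X-D/def2-SVP//B3LYP-D3(BJ)/def2-SVP gives a barrier, counted from the complex of the two partners, that is 1.7 kcal/mol higher, in electronic energy in the gas phase.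

That leaves the far end of the path, where the new ring stands finished. The step comes out with a -106.0 kcal/mol reaction energy at B3LYP-D3(BJ)/def2-SVP in the gas phase, in electronic energy, between the minima at the two ends of the path. Our main method gives a -109.8 kcal/mol reaction energy at ωB97M-V/def2-TZVP//B3LYP-D3(BJ)/def2-SVP in the gas phase, in electronic energy, between the minima at the two ends of the path.

The blind forecast of -78.0 kcal/mol for the reaction energy in electronic energy between the minima at the two ends of the path at ωB97M-V/def2-TZVP//B3LYP-D3(BJ)/def2-SVP in the gas phase proved 31.8 kcal/mol too high.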